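As drawn, the reacting atoms carry a trifluoromethyl group on a neighbouring carbon of one partner and a furan ring on the other: `O=c1o[cH:3][c:6](C(F)(F)F)[cH:7][cH:4]1.c1coc([C:1]#[CH:2])c1>>O=C1O[C@H:3]2[C:6](C(F)(F)F)=[CH:7][C@@H:4]1[CH:2]=[C:1]2c1ccco1`. The step drawn here, read from left to right, is a Diels-Alder reaction of a 2-pyrone with an alkyne.

The pyrone `O=c1o[cH:3][c:6](C(F)(F)F)[cH:7][cH:4]1` is a six-membered ring of five carbons and one oxygen, with a carbonyl group on the carbon next to the ring oxygen. Going round the ring from that oxygen come C3, which bears a hydrogen; C6, which bears the trifluoromethyl group; C7, which bears a hydrogen; and C4, which bears a hydrogen and is bonded to the carbonyl carbon. The reacting atoms of this partner are C3 and C4, the two ends of a chain of four carbons. C3 stands next to the ring oxygen and C4 next to the carbonyl carbon, and the carbon with the trifluoromethyl group is a neighbour of C3. The alkyne `c1coc([C:1]#[CH:2])c1` has its triple bond between C1 and C2: C1 bears the furan ring, joined through the furan carbon next to the furan oxygen, and C2 is the terminal carbon with its hydrogen.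

Two bonds form: C4-C2 and C3-C1. In the same step C6-C3 and C4-C7 drop to single bonds, C7-C6 rises to a double bond, and C2-C1 drops to a double bond. The product `O=C1O[C@H:3]2[C:6](C(F)(F)F)=[CH:7][C@@H:4]1[CH:2]=[C:1]2c1ccco1` holds a new six-membered ring of the carbons C3, C6, C7, C4, C2 and C1, bridged across C3 and C4 by the ring oxygen and the carbonyl carbon. C3 now bears C1 and the ring oxygen, C4 now bears C2 and the carbonyl carbon, and each keeps its hydrogen as a drawn stereocentre.

Gas phase, electronic energies, barriers from the separated molecules; the geometries come from B3LYP-D3(BJ)/def2-SVP. From B3LYP-D3(BJ)/def2-SVP to B3LYP-D3(BJ)/def2-TZVP this step's barrier goes from 15.9 kcal/mol to 20.4 kcal/mol: by +4.5 kcal/mol. Among the 77 steps of its class computed alike the median move is +3.7 kcal/mol; between +3.1 kcal/mol and +4.6 kcal/mol lie eight of ten: this step lies inside that span. The barrier at B3LYP-D3(BJ)/def2-SVP with the class's median added came within 0.9 kcal/mol of the barrier at B3LYP-D3(BJ)/def2-TZVP in eight of ten or more of these steps: allow for as much on a next step of the class. For this step the sum is 19.6 kcal/mol and the barrier at B3LYP-D3(BJ)/def2-TZVP 20.4 kcal/mol: 0.8 kcal/mol apart, within the allowance; taken as it is, the barrier at B3LYP-D3(BJ)/def2-SVP misses that at B3LYP-D3(BJ)/def2-TZVP by 4.5 kcal/mol; this step is one of the 77 steps counted.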